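Which groups sit on the reacting atoms? The structures as drawn settle that: `CN(C)c1ccc([C:2]#[C:6][CH2:4][O:5][S:1]C)cc1>>CN(C)c1ccc([C:2]([S@:1](C)=[O:5])=[C:6]=[CH2:4])cc1`. As drawn, from left to right, this step is a [2,3]-sigmatropic rearrangement of a propargylic sulfenate to an allenyl sulfoxide.

On the left, C2 and C6 are the two carbons of the alkyne. C2 carries a benzene ring directly, and that ring bears a dimethylamino group at the position para to C2. C6 is joined to C4, a methylene carbon with two hydrogens. C4 bears O5, O5 is bonded to S1, and S1 carries a methyl group. The sulfur therefore has two single bonds in the reactant, one to O5 and one to the methyl carbon, and the chain from the alkyne ends at that methyl group.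

Which bonds must form and break? One bond forms: C2-S1 joins the sulfur to the alkyne carbon that bears the benzene ring. One bond breaks: C4-O5, the link between the methylene carbon and the oxygen.

Which atoms take part in the ring at the saddle point? The reacting atoms form a ring of five atoms: S1, O5, C4, C6 and C2. Both C2-S1 and C4-O5 lie in that ring.

What is new in the product? C6-C4 rises to a double bond, and C2-C6, a triple bond on the left, is a double bond on the right, so C2, C6 and C4 make up an allene with a methylene end at C4. O5-S1 rises to a double bond. S1 now bears O5, the methyl group and C2, and it is drawn with a defined configuration.

Geometries from B3LYP-D3(BJ)/def2-SVP; on them electronic energies in the gas phase, barriers from the reactant at its lowest located minimum. This step's barrier is 26.0 kcal/mol at M06-2X/def2-TZVP and 23.8 kcal/mol at ωB97M-V/def2-TZVP: it moves by -2.2 kcal/mol. Eight of ten of the 42 steps of its class computed alike show a move between -2.4 kcal/mol and -1.3 kcal/mol, with a median of -1.7 kcal/mol: this step lies inside that span. In eight of ten or more of these steps the class's median, added to the barrier at M06-2X/def2-TZVP, gave the barrier at ωB97M-V/def2-TZVP to within 0.7 kcal/mol: on a next step of the class computed alike allow for that much. For this step too the sum came within the allowance: 24.3 kcal/mol, 0.5 kcal/mol from its barrier at ωB97M-V/def2-TZVP; with nothing added the two barriers lie 2.2 kcal/mol apart; this step is one of the 42 steps counted.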